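`O=C1CC[N+:8](=[CH2:2])[N-:6]1.C1CC1[CH:5]=[CH2:1]>>O=C1CC[N:8]2[CH2:2][C@@H:5](C3CC3)[CH2:1][N:6]12`

`O=C1CC[N+:8](=[CH2:2])[N-:6]1.CNC(=O)[CH:5]=[CH2:1]>>CNC(=O)[C@H:5]1[CH2:2][N:8]2CCC(=O)[N:6]2[CH2:1]1`

Taken from left to right as drawn, each of the two reactions is a 1,3-dipolar cycloaddition of an azomethine imine to an alkene.

The single change between the two reactions is the group on C5: the cyclopropyl member carries a cyclopropyl group there, joined through a ring carbon, and the methylcarbamoyl member carries a methylcarbamoyl group, joined through its carbonyl carbon. The left-hand side of each reaction holds two molecules. One is the azomethine imine, common to both members, a five-membered ring containing two adjacent nitrogens and a carbonyl group. In it, N8 bears the formal positive charge and a double bond to the exocyclic methylene carbon C2, while N6 bears the formal negative charge. The other is the alkene, with the double bond C5-C1, in which C1 is the terminal methylene carbon. The right-hand side of each reaction is one bicyclic molecule, built from two five-membered rings that share the nitrogen-nitrogen bond. Its new bonds are C2-C5 and N6-C1. C2-N8 drops to a single bond, and C5-C1 drops to a single bond. The formal charges on N6 and N8 are gone. On both sides the changed group sits directly on C5, an atom whose bonds change.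

The four numbers rest on the structures optimised at B3LYP-D3(BJ)/def2-SVP, on which the harmonic frequencies are computed at the same level; the level B3LYP-D3(BJ)/def2-SVP and the gas phase are common to the four reaction energies; right-hand side less left-hand side, taken between the separate, relaxed molecules of the two sides: that is either member's reaction energy; lower means more negative or less positive, and a lower member is named only where the two differ by more than 1.0 kcal/mol; in the free energies the temperature is 298.15 K and each molecule is an ideal gas at 1 atm; two molecules end as one in both reactions: translation and rotation are given up for vibration, a loss of entropy that the free energy counts and the electronic energy does not.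

In electronic energy the reaction energy of the cyclopropyl member is -41.9 kcal/mol and that of the methylcarbamoyl member -44.4 kcal/mol, so that the methylcarbamoyl member lies 2.5 kcal/mol lower.

Taken in free energy, the reaction energy is -22.5 kcal/mol in the cyclopropyl member's case and -25.1 kcal/mol in the methylcarbamoyl member's: a difference of 2.6 kcal/mol, and the methylcarbamoyl member lies lower.

Run the methylcarbamoyl member's reaction forwards and the cyclopropyl member's backwards, on paper: the energy of that exchange is the methylcarbamoyl member's reaction energy less the cyclopropyl member's.

As the kind of energy changes, the cyclopropyl member's reaction energy shifts by +19.4 kcal/mol, the methylcarbamoyl member's by +19.3 kcal/mol; that takes the difference from -2.5 kcal/mol to -2.6 kcal/mol: a change of 0.1 kcal/mol.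

For 288 counted pairs from 303 reactions of the class, one reaction energy shifts by 18.9 kcal/mol and a pair's difference by 0.5 kcal/mol (median sizes); in eight pairs out of ten the difference changes by 0.9 kcal/mol at most; for the 200 pairs that can be ranked in electronic energy, the ranking in free energy is the same in 175, reversed in none and too close to call in 25; this pair was itself counted for the class.

For one more pair from the class, take the difference in free energy to be its value in electronic energy: within 0.9 kcal/mol of that value eight times out of ten; the lower member stays the lower in 175 of 200 pairs that can be ranked; one reaction energy alone shifts by 18.9 kcal/mol in the median, at least double the 0.5 kcal/mol of a difference; the accuracy of the harmonic treatment is not what these counts test.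

This pair: a change of 0.1 kcal/mol in the difference, within the 0.9 kcal/mol that covers eight pairs in ten; in electronic energy as in free energy, the lower reaction energy belongs to the methylcarbamoyl member.

How often such an estimate holds was counted on some computed cases of the class; for further cases it may hold less often.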